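Notes to self on what "the barrier" means for this cycloaddition. Start with the drawn structures. The diene `[CH2:4]=[CH:3]/[CH:7]=[CH:8]/Cl` has a chlorine on its terminal carbon C8, while the other terminus C4 is a plain methylene end. The alkene partner `O=C/[CH:6]=[CH:1]/Cl` has the aldehyde group on C6 and a chlorine on C1. Two bonds form, C4-C1 and C8-C6. C4-C3, C7-C8 and C1-C6 each drop to a single bond, and C3-C7 rises to a double bond. The product `O=C[C@H]1[C@H](Cl)C=CC[C@@H]1Cl` is a cyclohexene in which the carbon with the aldehyde group has a chlorine-bearing carbon on either side. At the transition state the reacting atoms form a ring of six atoms; the path treated is the exo one with the aldehyde carbonyl group s-cis to the reacting C1-C6 double bond.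

Now the blind estimate from the structures alone. The forecaster reasoned that the exo approach would cost something relative to the best approach for this pair. It reasoned that chlorine on reacting termini of both partners should push the barrier up relative to the unsubstituted parents. The forecaster thought that the aldehyde group would keep the barrier moderate all the same. For the reaction energy, the forecaster argued that turning two pi bonds into two sigma bonds should release a lot of energy. It reasoned that conjugation lost on both partners would trim that release, and that the two chlorine-bearing saturated carbons would trim it further.

Convention before any energy: what follows is electronic energy at ωB97M-V/def2-TZVP on geometries from B3LYP-D3(BJ)/def2-SVP in the gas phase wherever nothing else is named, with each barrier counted from the separated molecules. For this saddle point the calculation finds a barrier of 18.3 kcal/mol in electronic energy above the separated molecules at ωB97M-V/def2-TZVP//B3LYP-D3(BJ)/def2-SVP in the gas phase. The blind forecast of 22.0 kcal/mol for the barrier in electronic energy above the separated molecules at ωB97M-V/def2-TZVP//B3LYP-D3(BJ)/def2-SVP in the gas phase came out 3.7 kcal/mol too high. On the thermodynamic side of the step: the blind forecast of -31.0 kcal/mol for the reaction energy in electronic energy between the separate, relaxed molecules of the two sides at ωB97M-V/def2-TZVP//B3LYP-D3(BJ)/def2-SVP in the gas phase came out 15.2 kcal/mol too high.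

Next, the level of theory on fixed geometries: keeping the structures of the saddle point and of the minima on both sides as B3LYP-D3(BJ)/def2-SVP gave them, the barrier in electronic energy above the separated molecules in the gas phase is 10.8 kcal/mol at B3LYP-D3(BJ)/def2-SVP, 15.5 kcal/mol at B3LYP-D3(BJ)/def2-TZVP, 17.5 kcal/mol at M06-2X/def2-TZVP, 20.0 kcal/mol at ωB97X-D/def2-TZVP and 18.3 kcal/mol at ωB97M-V/def2-TZVP. Written as shifts against the geometry's own level, going from B3LYP-D3(BJ)/def2-SVP to B3LYP-D3(BJ)/def2-TZVP//B3LYP-D3(BJ)/def2-SVP, in electronic energy in the gas phase, raises the barrier, counted from the separated molecules, by 4.6 kcal/mol. With another functional, going from B3LYP-D3(BJ)/def2-SVP to M06-2X/def2-TZVP//B3LYP-D3(BJ)/def2-SVP, in electronic energy in the gas phase, raises the barrier, counted from the separated molecules, by 6.7 kcal/mol. In the same way, going from B3LYP-D3(BJ)/def2-SVP to ωB97X-D/def2-TZVP//B3LYP-D3(BJ)/def2-SVP, in electronic energy in the gas phase, raises the barrier, counted from the separated molecules, by 9.1 kcal/mol.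

Then the surroundings of the molecules. Going from the gas phase to a conductor-like polarizable continuum model of acetonitrile at B3LYP-D3(BJ)/def2-SVP, in electronic energy, raises the barrier, counted from the separated molecules, by 1.6 kcal/mol. Going from the gas phase to the SMD (solvation model based on density) continuum model of acetonitrile at B3LYP-D3(BJ)/def2-SVP, in electronic energy, raises the barrier, counted from the separated molecules, by 1.1 kcal/mol. Going from the gas phase to a conductor-like polarizable continuum model of toluene at B3LYP-D3(BJ)/def2-SVP, in electronic energy, moves the barrier, counted from the separated molecules, by 0.8 kcal/mol, which counts as about the same. Also noted for completeness: going from the gas phase to the SMD (solvation model based on density) continuum model of toluene at B3LYP-D3(BJ)/def2-SVP, in electronic energy, moves the barrier, counted from the separated molecules, by 0.6 kcal/mol, which counts as about the same.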